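`CC(C)(C)[C:5](=[O:1])[SiH3:3]`

Read the drawing from the carbonyl carbon C5: a tert-butyl group and a silyl group sit on it, with Si3 bonded straight to C5, and the oxygen O1 is joined to it by a double bond: `CC(C)(C)[C:5](=[O:1])[SiH3:3]>>CC(C)(C)[C:5][O:1][SiH3:3]`.

The step drawn here, read from left to right, is a 1,2-shift of silicon from carbon to oxygen in an acylsilane.

The reactant is one neutral molecule, an acylsilane with no ring in it. C5 has three neighbours: the central carbon of the tert-butyl group, O1 and Si3. That central carbon bears three methyl groups and stands directly on C5. Si3 has four neighbours, C5 and three hydrogens. O1 has C5 as its one neighbour, and in the reactant as drawn the oxygen and the silicon are joined through C5 alone.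

Three bonds change between the labelled atoms. Si3-O1 forms, a new bond from silicon to oxygen. Si3-C5 breaks. C5-O1 drops to a single bond. The drawing shows no change elsewhere: the tert-butyl group stays on C5, and the three hydrogens stay on Si3. The same atoms stand on both sides, so reactant and product are isomers, and both are neutral as drawn.

What is new in the product is the link from carbon through oxygen to silicon: O1 now bears C5 and Si3 through two single bonds. C5 is a carbene carbon with two neighbours, the tert-butyl group and O1. Si3 now bears O1 and its three hydrogens.

Both barriers count from the reactant at its lowest located minimum, at B3LYP-D3(BJ)/def2-SVP in the gas phase, with geometries and harmonic frequencies of that level; in this class one molecule passes through the saddle point. Zero-point energy is what a molecule's vibrations keep at absolute zero; a barrier takes in its change from starting point to saddle point. The barrier goes from 37.7 kcal/mol in electronic energy to 37.1 kcal/mol with zero-point energy: by -0.6 kcal/mol. 81 reactions counted for the class: a median correction of -0.7 kcal/mol, four in five between -1.1 kcal/mol and -0.4 kcal/mol. Taking 0.7 kcal/mol off the electronic barrier of each of these reactions gave the one with zero-point energy to within 0.4 kcal/mol in at least four cases in five: the margin to keep. What the median correction gives here, 37.0 kcal/mol, misses the computed 37.1 kcal/mol by 0.1 kcal/mol: inside the margin. B3LYP-D3(BJ)/def2-SVP puts this step's electronic barrier too high: on the same geometries ωB97M-V/def2-TZVP gives 30.2 kcal/mol.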